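`CC[S:3][O:6][CH2:5][C:2]#[C:1]C(OC)OC`

Question: which bonds change in the step below, how high is its barrier, and what does that barrier say for a next step of its class?

An ethyl group sits on S3, which is also bonded to O6; O6 is joined to the methylene carbon C5, C5 to the alkyne carbon C2, and the other alkyne carbon, C1, carries a carbon with two methoxy groups and one hydrogen: `CC[S:3][O:6][CH2:5][C:2]#[C:1]C(OC)OC>>CC[S@@:3](=[O:6])[C:1](C(OC)OC)=[C:2]=[CH2:5]`. As drawn, from left to right, this step is a [2,3]-sigmatropic rearrangement of a propargylic sulfenate to an allenyl sulfoxide.

In the reactant `CC[S:3][O:6][CH2:5][C:2]#[C:1]C(OC)OC`, S3 has two neighbours, the ethyl carbon and O6. C1-S3 forms, joining the sulfur to the alkyne carbon that carries the methoxy-bearing carbon, and C5-O6 breaks, parting the oxygen from the methylene carbon. C1-C2 drops from a triple to a double bond, C2-C5 rises to a double bond, and O6-S3 rises to a double bond. At the saddle point the reacting atoms form a ring of five atoms. The product `[CH2:5]=[C:2]=[C:1](C(OC)OC)[S@:3](=[O:6])CC` has a new allene unit running from C1 through C2 to the methylene end C5; S3 now bears the ethyl group, O6 and C1.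

On geometries from B3LYP-D3(BJ)/def2-SVP throughout: electronic energies in the gas phase, with barriers from the reactant at its lowest located minimum. -3.5 kcal/mol: by so much this step's barrier moves from B3LYP/def2-SVP, 22.8 kcal/mol, to B3LYP-D3(BJ)/def2-SVP, 19.3 kcal/mol. The median move among 138 steps of its class computed alike is -2.6 kcal/mol; eight of ten of those steps lie between -3.9 kcal/mol and -0.5 kcal/mol: this step lies inside that span. The class's median added to the barrier at B3LYP/def2-SVP estimates the barrier at B3LYP-D3(BJ)/def2-SVP for a next step computed alike, 2.1 kcal/mol being the allowance: for eight of ten or more of the counted steps the allowance was enough. Before anything is added, this step's two barriers stand 3.5 kcal/mol apart; the sum comes to 20.2 kcal/mol with the median, 0.9 kcal/mol away: within the allowance. This step is not among the 138 steps counted.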